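In `CC[CH:1]=[N+:8]=[N-:4]` the diazo carbon C1 carries an ethyl group and one hydrogen and is bonded to N8, which is bonded in turn to the end atom N4. In `COC(OC)[C:7]#[CH:6]` the alkyne carbon C6 carries one hydrogen, and its neighbour C7 carries a carbon that bears two methoxy groups and one hydrogen. The reaction as drawn is `CC[CH:1]=[N+:8]=[N-:4].COC(OC)[C:7]#[CH:6]>>CC[C@H:1]1[N:8]=[N:4][CH:6]=[C:7]1C(OC)OC`. The step drawn here, read from left to right, is a 1,3-dipolar cycloaddition of a diazo compound to an alkyne. Two bonds form: C1-C7 joins the ethyl-bearing carbon to the alkyne carbon beside the methoxy groups, and N4-C6 joins the end nitrogen to the hydrogen-bearing alkyne carbon. C1-N8 drops to a single bond, and C7-C6, triple as drawn on the left, is double as drawn on the right. The drawn product has C1, N8, N4, C6 and C7 in a ring of five atoms, with the ethyl group on C1 and the methoxy-bearing carbon on C7. At the saddle point the reacting atoms form a ring of five atoms.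

The saddle point and the minima on both sides were optimised at B3LYP-D3(BJ)/def2-SVP, and each other level is a single point on those geometries. How high is the barrier of this step at each level, and by how much do the levels differ for this one saddle point? The level is B3LYP-D3(BJ)/def2-SVP in the gas phase, the energies are given in electronic energy and a barrier is counted from the separated molecules, unless something else is named. One pair of levels differs in the dispersion term alone, and there at B3LYP-D3(BJ)/def2-SVP, in electronic energy, the D3(BJ) dispersion term lowers the barrier, counted from the separated molecules, by 7.6 kcal/mol. With the basis set kept and another functional in place, from B3LYP-D3(BJ)/def2-SVP to ωB97X-D/def2-SVP//B3LYP-D3(BJ)/def2-SVP the barrier, counted from the separated molecules, rises by 2.8 kcal/mol; both barriers are in electronic energy in the gas phase. A change of both functional and basis set brings the remaining shift: from B3LYP-D3(BJ)/def2-SVP to PBE0-D3(BJ)/def2-TZVP//B3LYP-D3(BJ)/def2-SVP the barrier, counted from the separated molecules, rises by 1.8 kcal/mol; both barriers are in electronic energy in the gas phase.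

Now the barriers themselves. The starting value for this saddle point is a barrier of 7.7 kcal/mol in electronic energy above the separated molecules at B3LYP-D3(BJ)/def2-SVP in the gas phase. Taking away the dispersion term leaves a barrier of 15.3 kcal/mol in electronic energy above the separated molecules at B3LYP/def2-SVP//B3LYP-D3(BJ)/def2-SVP in the gas phase. The next single point gives a barrier of 10.5 kcal/mol in electronic energy above the separated molecules at ωB97X-D/def2-SVP//B3LYP-D3(BJ)/def2-SVP in the gas phase. The remaining single point gives a barrier of 9.5 kcal/mol in electronic energy above the separated molecules at PBE0-D3(BJ)/def2-TZVP//B3LYP-D3(BJ)/def2-SVP in the gas phase.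

What separates the two ends of the step, the ring product and the two starting molecules? The optimised minima give a reaction energy of -60.6 kcal/mol in electronic energy between the separate, relaxed molecules of the two sides at B3LYP-D3(BJ)/def2-SVP in the gas phase. Taking away the dispersion term leaves a reaction energy of -53.2 kcal/mol in electronic energy between the separate, relaxed molecules of the two sides at B3LYP/def2-SVP//B3LYP-D3(BJ)/def2-SVP in the gas phase. The next single point on those minima gives a reaction energy of -66.9 kcal/mol in electronic energy between the separate, relaxed molecules of the two sides at ωB97X-D/def2-SVP//B3LYP-D3(BJ)/def2-SVP in the gas phase. The remaining single point gives a reaction energy of -65.0 kcal/mol in electronic energy between the separate, relaxed molecules of the two sides at PBE0-D3(BJ)/def2-TZVP//B3LYP-D3(BJ)/def2-SVP in the gas phase.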